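`O=C1[O:3][CH2:5][C@@H:2]1[OH:8]`

A hydroxyl group sits on C2 and a ring oxygen on C5, with a carbonyl carbon next to C2, in the step as drawn: `O=C1[O:3][CH2:5][C@@H:2]1[OH:8]>>O=C1[O:3][C@@H:2]1[CH2:5][OH:8]`. Two carbon-oxygen bonds form and two carbon-oxygen bonds break: this pattern the step shares with the other members of its class, steps that start from one molecule, all from two public data sets, all recomputed alike. The class takes in which changing bonds share an atom and leaves out all else in a structure; in size the members go up to 9 non-hydrogen atoms. The reactant is a four-membered lactone. Its ring runs from the carbonyl carbon, which has no label, through the ester oxygen O3 to the methylene carbon C5, on to C2 and back to the carbonyl carbon. C2 carries one hydrogen and the hydroxyl oxygen O8; C5 carries two hydrogens, and C2 and C5 are directly bonded. O3 links C5 to the carbonyl carbon. Two oxygens exchange their carbons in this step. On the hydroxyl side, O8-C2 breaks and O8-C5 forms. On the ring side, C5-O3 breaks and C2-O3 forms. The product, `O=C1[O:3][C@@H:2]1[CH2:5][OH:8]`, is a three-membered lactone whose new ring holds the carbonyl carbon, O3 and C2. C2 now bears O3, its hydrogen and the carbon C5 of a hydroxymethyl side chain, and C5 now bears O8 outside the ring. Counted from the minimum at the reactant end of the path: electronic energies, gas phase, geometries from B3LYP-D3(BJ)/def2-SVP throughout. 71.3 kcal/mol at B3LYP/def2-SVP, 71.0 kcal/mol at B3LYP-D3(BJ)/def2-SVP: this step's barrier moves by -0.3 kcal/mol between the two. Its class, 127 steps computed alike, has a median of -0.3 kcal/mol for that change, with eight of ten from -0.6 kcal/mol to 0.0 kcal/mol: this step lies inside that span. A small median move, -0.3 kcal/mol: the allowance is what to mind; the barrier at B3LYP-D3(BJ)/def2-SVP of a next step computed alike is estimated by its barrier at B3LYP/def2-SVP with the class's median added, give or take 0.3 kcal/mol: of the steps counted, eight of ten or more bear that out. Left as it stands, this step's 71.3 kcal/mol at B3LYP/def2-SVP lies 0.3 kcal/mol from its barrier at B3LYP-D3(BJ)/def2-SVP; the class's median added gives a sum of 71.0 kcal/mol, 0.0 kcal/mol away: within the allowance. This step is itself among the 127 steps counted.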